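As drawn, `[O-:1][N+:3]#[C:2]Br` carries a bromine on C2, and C2 is triply bonded to N3. N3 bears a formal positive charge and is joined to O1, which bears a formal negative charge. The second reactant, `[CH2:4]=[CH:5]C(=O)C(C)C`, has a carbon-carbon double bond between C5 and C4. C5 bears one hydrogen and the acyl group, a carbonyl with an isopropyl group behind it, whereas C4 is a methylene end with two hydrogens. So each reactant offers two reacting ends: C2 and O1 on the one side, C5 and C4 on the other.

Two pairings are possible. One of them, written in full as `Br[C:2]#[N+:3][O-:1].CC(C)C(=O)[CH:5]=[CH2:4]>>CC(C)C(=O)[C@@H:5]1[C:2](Br)=[N:3][O:1][CH2:4]1`, is the substituted carbon at carbon path: C2-C5 and O1-C4 form, and the product is `CC(C)C(=O)[C@H]1CON=C1Br`. The other, `Br[C:2]#[N+:3][O-:1].CC(C)C(=O)[CH:5]=[CH2:4]>>CC(C)C(=O)[C@@H:5]1[O:1][N:3]=[C:2](Br)[CH2:4]1`, is the substituted carbon at oxygen path: C2-C4 and O1-C5 form, and the product is `CC(C)C(=O)[C@H]1CC(Br)=NO1`. Each product holds a five-membered ring, and in each the alkene double bond drops to a single bond and the C2-N3 triple bond drops to a double bond. In both transition states the ketone carbonyl group is s-cis to the reacting double bond, with the reacting atoms forming a ring of five atoms.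

From these structures the forecaster reasoned that the outcome would rest on the match of the two ends. The forecaster thought that the exposed C4 would welcome a carbon partner. It reasoned that the conjugated carbonyl would polarize C4 as well. The forecaster reasoned that the bromine-bearing C2 should stay away from the branched acyl group. It thought that the oxygen would be the slimmer end and should approach C5. The reverse pairing would force the bromine-bearing carbon against the acyl group, and it would put O1 on C4, which the forecaster mistook for the carbon with the least to offer it, though C4 is the alkene's electrophilic end and so suits the nucleophilic oxygen. The forecaster judged that the acyl group would pull some density toward C5 and would blunt the preference. The forecaster expected that the path with oxygen at the substituted carbon would have the lower barrier, and it expected that the split would be clear but not enormous.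

What follows is electronic energy at ωB97M-V/def2-TZVP on geometries from B3LYP-D3(BJ)/def2-SVP in the gas phase wherever nothing else is named, with each barrier counted from the separated molecules. On the ordering of the two barriers, the blind forecast that the substituted carbon at oxygen path would have the lower barrier holds: the barrier in electronic energy above the separated molecules at ωB97M-V/def2-TZVP//B3LYP-D3(BJ)/def2-SVP in the gas phase on the substituted carbon at oxygen path, 6.0 kcal/mol, is lower than that on the substituted carbon at carbon path, 8.3 kcal/mol. The blind forecast of 2.0 kcal/mol for the gap by which the substituted carbon at oxygen path would lie below the other, both barriers taken in electronic energy above the separated molecules at ωB97M-V/def2-TZVP//B3LYP-D3(BJ)/def2-SVP in the gas phase, came out 0.3 kcal/mol too small, which counts as a hit.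

The substituted carbon at oxygen path is favoured over the substituted carbon at carbon path, of the paths computed, and the barrier in electronic energy above the separated molecules at ωB97M-V/def2-TZVP//B3LYP-D3(BJ)/def2-SVP in the gas phase of the substituted carbon at oxygen path lies 2.3 kcal/mol below that of the substituted carbon at carbon path.

The next question concerns the two transition states themselves. Charges are IAO charges and bond orders are Wiberg bond orders in the IAO basis, at B3LYP-D3(BJ)/def2-SVP. Taking the new bonds one path at a time, C2-C5 has covered 24% of the way to its product bond order at the transition state of the substituted carbon at carbon path, and O1-C4 has covered 26% of the way to its product bond order. O1-C4 and C2-C5 are about equally far along at the transition state of the substituted carbon at carbon path. On the other path, C2-C4 has covered 26% of the way to its product bond order at the transition state of the substituted carbon at oxygen path, and O1-C5 has covered 16% of the way to its product bond order. The transition state is early in both paths.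

The alkene carbons can be set side by side next. They carry -0.21 e on C5 at the transition state of the substituted carbon at carbon path and -0.20 e on C4. On the other path they carry -0.25 e on C4 at the transition state of the substituted carbon at oxygen path and -0.17 e on C5. Turning to the other reactant, the two paths are about the same in the charge on C2 and the charge on O1, all at the transition state.

Two further comparisons remain, one of barriers and one of products. The barrier in electronic energy above the separated molecules at B3LYP-D3(BJ)/def2-SVP in the gas phase on the substituted carbon at oxygen path, 1.2 kcal/mol, is lower than that on the substituted carbon at carbon path, 3.4 kcal/mol. For the two five-membered rings, the reaction energy in electronic energy between the separate, relaxed molecules of the two sides at ωB97M-V/def2-TZVP//B3LYP-D3(BJ)/def2-SVP in the gas phase on the substituted carbon at oxygen path, -58.1 kcal/mol, is lower than that on the substituted carbon at carbon path, -55.1 kcal/mol.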